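Two new bonds have to be made when `c1ccc([N-:1][N+:2]#[CH:8])cc1` meets `CO[C:7]#[CH:9]`: one from C8 and one from N1, each going to an end of the triple bond C7-C9. Nothing has to be broken outright. The atoms of C8-N2, C7-C9 and N2-N1 remain joined throughout, and each of those links ends up inside the new ring. Reading the two partners, N1 carries the phenyl group and a formal negative charge, N2 carries a formal positive charge, and C8 carries a hydrogen. On the other molecule, C7 carries the methoxy group and C9 carries a hydrogen. The two ends of that triple bond differ, and the two ways of lining the molecules up lead to different products.

One pairing joins C8 to C7 and N1 to C9, drawn in full as `c1ccc([N-:1][N+:2]#[CH:8])cc1.CO[C:7]#[CH:9]>>CO[c:7]1[cH:8][n:2][n:1](-c2ccccc2)[cH:9]1`. This is the substituted carbon at carbon path. The methoxy-bearing C7 bonds to a carbon here, and the product is `CO[c:7]1[cH:8][n:2][n:1](-c2ccccc2)[cH:9]1`, with C7 bonded to both C8 and C9 and the two ring hydrogens on carbons that are apart from each other. The other pairing joins C8 to C9 and N1 to C7, drawn as `c1ccc([N-:1][N+:2]#[CH:8])cc1.CO[C:7]#[CH:9]>>CO[c:7]1[n:1](-c2ccccc2)[n:2][cH:8][cH:9]1`. This is the substituted carbon at nitrogen path. The methoxy-bearing C7 bonds to a nitrogen here, and the product `CO[c:7]1[cH:9][cH:8][n:2][n:1]1-c1ccccc1` has the methoxy group right beside the phenyl-bearing nitrogen, with the two ring hydrogens on neighbouring carbons. Either way the ring contains five atoms, N1, N2, C7, C8 and C9, and the phenyl group stays on N1. A chemist making this ring needs these two drawings kept apart, as they are isomers.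

Three things are open. What do the new bonds look like at each transition state? How high is each barrier? And do the two paths differ in the way their new bonds come together?

Start with the pairing of C8 with C7 and N1 with C9, and go to the top of that path. The optimised structure has lengths of 2.25 Å for C8-C7 and 2.62 Å for N1-C9 at the transition state of the substituted carbon at carbon path. To gauge progress, the bond orders are of Wiberg's kind, in the IAO basis, at B3LYP-D3(BJ)/def2-SVP. On that measure, the two forming bonds have made 15% of their change in bond order on average at the transition state of the substituted carbon at carbon path.

Now the other pairing, C8 with C9 and N1 with C7. Its optimised structure has lengths of 2.40 Å for C8-C9 and 2.40 Å for N1-C7 at the transition state of the substituted carbon at nitrogen path. There, the two forming bonds have made 14% of their change in bond order on average.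

With both structures in hand, the heights come next. For all the energies that come up here, the level is ωB97M-V/def2-TZVP//B3LYP-D3(BJ)/def2-SVP in the gas phase, the energies are given in electronic energy and a barrier is counted from the separated molecules, unless something else is named. For this fork, the barrier in electronic energy above the separated molecules at ωB97M-V/def2-TZVP//B3LYP-D3(BJ)/def2-SVP in the gas phase on the substituted carbon at carbon path, 8.9 kcal/mol, and that on the substituted carbon at nitrogen path, 8.3 kcal/mol, are about the same. Set side by side, the barrier in electronic energy above the separated molecules at ωB97M-V/def2-TZVP//B3LYP-D3(BJ)/def2-SVP in the gas phase of the substituted carbon at nitrogen path and that of the substituted carbon at carbon path lie 0.6 kcal/mol apart, which counts as about the same. As a verdict, the substituted carbon at nitrogen path and the substituted carbon at carbon path lie too close to name a winner.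

What, then, tells the two transition states apart? Do the new bonds of each path come together evenly? In the calculation, the synchronicity at the transition state of the substituted carbon at carbon path, 0.80, is smaller than that at the transition state of the substituted carbon at nitrogen path, 0.91. Looking at one pairing alone, C8-C9 and N1-C7 are about equally far along at the transition state of the substituted carbon at nitrogen path. And where do the two structures stand on the way from the starting molecules to the ring? The transition state is early in both paths.

The two products are isomers, built from the same atoms in a different order, so their energies can be set next to each other. At the end of the two paths, the reaction energy in electronic energy between the separate, relaxed molecules of the two sides at ωB97M-V/def2-TZVP//B3LYP-D3(BJ)/def2-SVP in the gas phase on the substituted carbon at carbon path, -114.2 kcal/mol, is higher than that on the substituted carbon at nitrogen path, -117.6 kcal/mol. A last look at the barriers comes from the method behind the geometries, where the barrier in electronic energy above the separated molecules at B3LYP-D3(BJ)/def2-SVP in the gas phase on the substituted carbon at carbon path, 5.8 kcal/mol, and that on the substituted carbon at nitrogen path, 5.2 kcal/mol, are about the same.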